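`c1ccc(C[S@:4]([S:1][CH3:8])=[O:7])cc1`

Look at the sulfur S4 in `c1ccc(C[S@:4]([S:1][CH3:8])=[O:7])cc1>>[CH2:8]=[S:1].c1ccc(C[S:4][OH:7])cc1`: it bears a benzyl group, a double bond to the oxygen O7 and a single bond to the second sulfur, S1. And what sits on S1? A methyl group, whose carbon is C8, and one of the hydrogens on that carbon will be called H8.

The step drawn here, read from left to right, is a syn elimination of a thiosulfinate over five centres, giving a thiocarbonyl compound and a sulfenic acid.

Which bonds change? Take the hydrogen to begin with. The C8-H8 bond breaks and the H8-O7 bond forms: H8 passes from carbon to oxygen. What happens between the two sulfurs? The S1-S4 bond breaks, and the molecule parts into two. At the saddle point the reacting atoms form a ring of five atoms: O7, S4, S1, C8 and H8.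

And what is new in the products? In thioformaldehyde, `[CH2:8]=[S:1]`, C8-S1 rises to a double bond, and C8 bears two hydrogens. In the sulfenic acid, `[OH:7][S:4]Cc1ccccc1`, S4-O7 drops to a single bond, and O7 now bears the former H8.

Barriers from the reactant at its lowest located minimum, in electronic energy, in the gas phase, on geometries optimised at B3LYP-D3(BJ)/def2-SVP. The barrier of this step: 27.8 kcal/mol at M06-2X/def2-TZVP; 29.8 kcal/mol at ωB97M-V/def2-TZVP; the move, +2.0 kcal/mol. In its class the 96 steps computed alike have a median move of +2.1 kcal/mol; eight of ten are found in the span from +1.8 kcal/mol to +2.2 kcal/mol: this step lies inside that span. For a next step computed alike, put the ωB97M-V/def2-TZVP barrier at the M06-2X/def2-TZVP barrier plus the class's median, allowance 0.3 kcal/mol: among the steps counted the allowance covered eight of ten or more. The bare distance between this step's two barriers is 2.0 kcal/mol; with the median added the sum reads 29.9 kcal/mol and misses by 0.1 kcal/mol: within the allowance. This step is itself among the 96 steps counted.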